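The forecaster thought at once of a four-membered ring of heavy atoms in which no hydrogen moves. The reactant is `C[C:8](C)([C:9](N)=O)[CH2:3][OH:7]`, and the products are `C[C:8](C)=[CH2:3]` and `N[C:9](=O)[OH:7]`. Read off the drawings, C9-O7 forms, C8-C9 breaks, C3-O7 breaks, and C8-C3 rises to a double bond. The four reacting atoms C8, C9, O7 and C3 make up the ring.

What would one have to know to guess the height of the barrier? The forecaster reasoned that two sigma bonds would have to be loosened at once in a small ring with poor orbital overlap, so that the barrier should be large. It reasoned that the two methyl groups on C8 should stabilise the developing alkene carbon, and that this would take something off the barrier. The forecaster held that the amide carbon C9 should be electrophilic enough to accept the hydroxyl oxygen O7.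

What would one have to know about the two distances at C9? The forecaster judged O7 to be only a moderate nucleophile while still bound to C3, and it expected the new bond to C9 to be long at the saddle point. It expected the carbon-carbon bond from C8 to C9 to be strongly stretched there.

And where between the two sides should the saddle point stand? The forecaster reasoned that two sigma bonds would be traded for a sigma bond and a pi bond, so that the transition state should be central.

Now the geometry. The calculation gives lengths of 1.65 Å for C9-O7 and 1.98 Å for C8-C9 and 1.88 Å for C3-O7 at the transition state. A length alone leaves open what share of its change a bond has made, and for that a definition is needed: by bond order is meant the Wiberg bond order in the IAO basis, by charge the IAO charge, at B3LYP-D3(BJ)/def2-SVP on the data set's geometries. The calculation gives a C9-O7 bond order of 0.59 at the transition state, and for the bond that becomes the alkene it gives a C8-C3 bond order of 1.28. On the two breaking bonds: the bond order of C8-C9 at the transition state, 0.44, and that of C3-O7, 0.45, are about the same. How far has each bond come? By the calculation, C9-O7 stands at 57% of its change in bond order at the transition state, C8-C9 stands at 53% of its change in bond order, and C3-O7 stands at 55% of its change in bond order. For the two bonds at the oxygen the calculation finds that C9-O7 and C3-O7 are about equally far along at the transition state. A single figure for the whole ring is a synchronicity of 0.98 at the transition state, as the calculation gives it. Where does the charge sit? The calculation puts a charge of 0.52 e on C9 at the transition state and a charge of -0.52 e on O7, while the two alkene carbons carry a charge of -0.08 e on C8 and a charge of -0.07 e on C3.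

Before any energy is named, the convention has to be fixed: the level is B3LYP-D3/TZVP in the gas phase and the energies are given in electronic energy, unless something else is named; a barrier is counted from the reactant as the data set optimised it on its own. The energies are the RGD1 data set's own, at B3LYP-D3/TZVP; the set assigned the saddle point to this reaction with a trained classifier and reports no path followed from it at a DFT level; bond orders and charges are ours, at B3LYP-D3(BJ)/def2-SVP on the data set's geometries. How high is the saddle point? The calculation gives a 72.3 kcal/mol barrier in electronic energy at B3LYP-D3/TZVP in the gas phase (above the reactant as the data set optimised it on its own). How do the two sides compare? The calculation gives a reaction energy of 14.1 kcal/mol in electronic energy at B3LYP-D3/TZVP in the gas phase (between the molecules of the two sides, each as the data set optimised it on its own). For the back reaction the calculation gives a 58.2 kcal/mol reverse barrier in electronic energy at B3LYP-D3/TZVP in the gas phase (above the separate products, each as the data set optimised it on its own).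

The guesses can now be taken one at a time. On the barrier: the blind forecast of 62.0 kcal/mol for the barrier in electronic energy at B3LYP-D3/TZVP in the gas phase (above the reactant as the data set optimised it on its own) came out 10.3 kcal/mol too low. On the forming bond: the blind forecast of 1.95 Å for C9-O7 at the transition state came out 0.30 Å too long. On the breaking carbon-carbon bond: the forecast of 2.10 Å for C8-C9 came out 0.12 Å too long, which counts as a hit. On the place of the saddle point between the two sides: the blind forecast that the transition state would be central holds: the transition state is central.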